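In `COC(=O)[C:9](CO)=[CH2:6]`, C9 carries a methoxycarbonyl group and a hydroxymethyl group, and its double-bond partner C6 is a methylene end with no substituent. In `C1[CH:8]=[CH:5][CH:7]=[CH:3]1`, C3 and C8 are the outer ends of the two double bonds, and each of them is bonded to the one methylene carbon of the five-membered ring. C5 and C7 are the two inner carbons, joined to each other by a single bond.

The step as drawn is `C1[CH:8]=[CH:5][CH:7]=[CH:3]1.COC(=O)[C:9](CO)=[CH2:6]>>COC(=O)[C@@:9]1(CO)[C@@H:3]2C[C@@H:8]([CH:5]=[CH:7]2)[CH2:6]1`. As drawn, from left to right, this step is a Diels-Alder reaction.

What has to change between the two sides? Two bonds form: C8-C6 and C3-C9. C6-C9 drops to a single bond, as do C8-C5 and C7-C3, and C5-C7 rises to a double bond. In the product, C9 has four carbon neighbours, and the methylene carbon of the old five-membered ring bridges C3 and C8.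

What structure connects the two sides? At the saddle point the reacting atoms form a ring of six atoms. Its shape is endo, with methoxycarbonyl as the reference group, and s-cis. This saddle point and the minima on both sides were optimised at B3LYP-D3(BJ)/def2-SVP, and every other level here is a single point on those geometries.

How far does the barrier differ from level to level on these structures, and how high does it stand at each? For the energies, here the level is B3LYP-D3(BJ)/def2-SVP in the gas phase, energies are told in electronic energy and a barrier is measured from the separated molecules, save where something else is named.

The shifts come one single point at a time. In the calculation, from B3LYP-D3(BJ)/def2-SVP to B3LYP/6-31G(d)//B3LYP-D3(BJ)/def2-SVP the barrier, counted from the separated molecules, rises by 10.2 kcal/mol; both barriers are in electronic energy in the gas phase. On the same structures, from B3LYP-D3(BJ)/def2-SVP to M06-2X/6-311+G(d,p)//B3LYP-D3(BJ)/def2-SVP the barrier, counted from the separated molecules, rises by 2.7 kcal/mol; both barriers are in electronic energy in the gas phase. For the last single point, from B3LYP-D3(BJ)/def2-SVP to M06-2X/6-31G(d)//B3LYP-D3(BJ)/def2-SVP the barrier, counted from the separated molecules, rises by 1.5 kcal/mol; both barriers are in electronic energy in the gas phase.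

How high, then, is the barrier at each level? For this saddle point, one set of structures, the saddle point and the minima on both sides as optimised at B3LYP-D3(BJ)/def2-SVP, gives a barrier in electronic energy above the separated molecules in the gas phase of 8.9 kcal/mol at B3LYP-D3(BJ)/def2-SVP, 19.1 kcal/mol at B3LYP/6-31G(d), 11.6 kcal/mol at M06-2X/6-311+G(d,p) and 10.4 kcal/mol at M06-2X/6-31G(d).

Now the reaction energies, taken over the same structures and the same levels in the same order. The geometry's own level stands at a reaction energy of -28.0 kcal/mol at B3LYP-D3(BJ)/def2-SVP in the gas phase, in electronic energy, between the separate, relaxed molecules of the two sides. The first single point comes to a reaction energy of -17.5 kcal/mol at B3LYP/6-31G(d)//B3LYP-D3(BJ)/def2-SVP in the gas phase, in electronic energy, between the separate, relaxed molecules of the two sides. Next comes a reaction energy of -28.6 kcal/mol at M06-2X/6-311+G(d,p)//B3LYP-D3(BJ)/def2-SVP in the gas phase, in electronic energy, between the separate, relaxed molecules of the two sides. The last single point gives a reaction energy of -33.3 kcal/mol at M06-2X/6-31G(d)//B3LYP-D3(BJ)/def2-SVP in the gas phase, in electronic energy, between the separate, relaxed molecules of the two sides.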